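Two bonds have to be made across `CCC(=O)c1cccc([C:3]#[N+:9][S-:6])c1.Br[C:5]#[CH:2]>>CCC(=O)c1cccc(-[c:3]2[n:9][s:6][cH:2][c:5]2Br)c1`: C3-C5 forms and S6-C2 forms, while no bond breaks outright. The molecule that brings C3 and S6 is a nitrile sulfide, a chain of three atoms running from C3 through N9 to S6. C3 is joined to N9 by a triple bond, N9 carries a formal positive charge, and S6, at the other end of the chain, carries a formal negative charge. On its other side C3 is bonded straight to a benzene ring. That ring has one other substituent, a propanoyl group, a ketone of three carbons, standing meta to C3. The molecule that brings C5 and C2 is bromoethyne, a two-carbon alkyne with a triple bond between those atoms. C5 carries the bromine and C2 carries the one hydrogen. C3-N9 and C5-C2, each drawn triple in the starting molecules, are drawn as ring bonds in the product. The new ring has five atoms, C3, N9, S6, C2 and C5. In it C3 bears the benzene ring, C5 the bromine and C2 the hydrogen, and the formal charges on N9 and S6 are gone.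

The numbers of 37 reactions of our own computing, each, as drawn, a 1,3-dipolar cycloaddition of a nitrile sulfide to an alkyne, stand together on a card (a summary in numbers, counted over reactions of one class) of this reaction's class; all of them pair a nitrile sulfide with a terminal alkyne; for each the path counted is the one that bonds the substituted carbon of the alkyne to the carbon end of the dipole. The level is ωB97M-V/def2-TZVP//B3LYP-D3(BJ)/def2-SVP in the gas phase, the energies are electronic, and a barrier counts from the separated molecules. Eight of ten barriers of the card lie between 10.7 kcal/mol and 12.5 kcal/mol; the median is 11.8 kcal/mol. Estimating each member by the median of all the others gives a mean absolute error of 0.6 kcal/mol, and 100% of the members come out within two kcal/mol. The estimate for this reaction is 11.8 kcal/mol: the median of the members beside it. This reaction's own calculation finds a barrier of 12.5 kcal/mol. Of the card's barriers eight in ten fill a range, and this one lies at its upper edge, within 0.1 kcal/mol of that end. The estimate is 0.7 kcal/mol too low; this miss is about as large as the card's mean error, 0.6 kcal/mol. At the saddle point, eight of ten of the card's reactions show C3-C5 at 2.38 Å to 2.40 Å; estimate 2.38 Å, calculation 2.40 Å; eight of ten of the card's reactions show S6-C2 at 2.66 Å to 2.68 Å; estimate 2.67 Å, calculation 2.67 Å.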